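`O=[N+]([O-])c1ccccc1[C:3]1=[CH:5][C:10](=[O:4])[C:1](=[O:8])[O:7]1>>O=[N+]([O-])c1ccccc1[C:3]([CH:5]=[C:10]=[O:4])=[O:7].[C-:1]#[O+:8]`

`c1ccc([C:3]2=[CH:5][C:10](=[O:4])[C:1](=[O:8])[O:7]2)c(C2OCCO2)c1>>c1ccc([C:3]([CH:5]=[C:10]=[O:4])=[O:7])c(C2OCCO2)c1.[C-:1]#[O+:8]`

Each of the two reactions drawn here, read from left to right, is a loss of carbon monoxide from a furan-2,3-dione to an alpha-oxoketene.

The same in both the nitro member and the 1,3-dioxolan-2-yl member is the five-membered ring that comes apart, four carbons and one oxygen, with a benzene ring attached to it. Going round that ring, C3 carries the benzene ring and is double-bonded to C5, which bears the only hydrogen on the ring. C5 is joined to C10, a carbonyl carbon holding O4. C10 is joined to C1, a second carbonyl carbon holding O8, and C1 is tied through the ring oxygen O7 back to C3.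

Two bonds break, O7-C1 and C1-C10, and no new bond forms between atoms that were apart. The ring opens into a chain. C3-O7 rises to a double bond, which makes C3 a ketone carbon. C5-C3 drops to a single bond, C10-C5 rises to a double bond, and C1-O8 rises to a triple bond.

One substituent on the benzene ring separates the two reactions: a nitro group in the nitro member, and in the 1,3-dioxolan-2-yl member a saturated five-membered ring with two oxygens, attached through the carbon between them. In each, the group stands on the benzene carbon next to the one carrying C3. It is therefore further off, on neither a reacting atom nor a neighbour of one.

C1 and O8 leave as carbon monoxide, and the other product is the open-chain ketene, with its ketene end running from C5 through C10 to O4 and the substituted benzene ring on C3.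

Gaps of 1.0 kcal/mol or less are left uncalled; for either member a barrier is the height above the reactant at its lowest located minimum; the barriers are given in electronic energy, all of them at B3LYP-D3(BJ)/def2-SVP; both media use one set of geometries, optimised in the gas phase. In the gas phase the barrier is 26.4 kcal/mol for the nitro member and 29.9 kcal/mol for the 1,3-dioxolan-2-yl member, a gap of 3.5 kcal/mol with the nitro member as the lower. In a conductor-like polarizable continuum model of toluene, the nitro member has a barrier of 28.2 kcal/mol and the 1,3-dioxolan-2-yl member one of 31.4 kcal/mol; between the two lies a gap of 3.2 kcal/mol, the nitro member being the lower. The nitro member's barrier moves by +1.8 kcal/mol from the gas phase to the conductor-like model of toluene, the 1,3-dioxolan-2-yl member's by +1.5 kcal/mol; the gap between the two, counted as the 1,3-dioxolan-2-yl member's barrier less the nitro member's, changes from +3.5 kcal/mol to +3.2 kcal/mol, by 0.3 kcal/mol. For the 345 pairs counted in this class, which 238 reactions make up, a single barrier moves by a median of 1.6 kcal/mol, the gap of a pair by a median of 0.2 kcal/mol, signs left aside; eight of ten gaps stay within 0.5 kcal/mol; where the gap is called in the gas phase, in 196 pairs, the order holds in the conductor-like model of toluene in 185, turns in none and is too close to call in 11; this pair is one of those counted. When a further pair of the class is taken up, carry the gap over from the gas phase to the conductor-like model of toluene unchanged and allow 0.5 kcal/mol, which covers eight cases of ten; the barriers themselves move at least twice as far: 1.6 kcal/mol in the median against 0.2 kcal/mol; what is counted is what the change of medium does to a pair's gap, not the error of the continuum model. Here the gap moves by 0.3 kcal/mol, which is within the allowance of 0.5 kcal/mol; the order of the two holds, with the nitro member the lower in the gas phase as in the conductor-like model of toluene.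

How often such an estimate holds was counted on some computed cases of the class; for further cases it may hold less often.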